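`C[O:1][C@H:7](C)[CH2:3][OH:4]`

Reading the drawing first: C7 carries a methoxy group through O1, plus a methyl group and one hydrogen, and next to it C3 is a methylene carbon with a hydroxyl group on it through O4: `C[O:1][C@H:7](C)[CH2:3][OH:4]>>C[O:1][CH2:3][C@H:7](C)[OH:4]`. The steps of one class all share one pattern of changing bonds between the same elements; in this step two carbon-oxygen bonds form and two carbon-oxygen bonds break; the members are steps that start from one molecule, taken from two public data sets and computed anew. Membership goes by the changing bonds and by which of them share an atom, not by what else the molecule bears; the largest member has 9 non-hydrogen atoms. The molecule is at once an ether and a primary alcohol: a three-carbon chain, C7 in the middle, C3 at one end. With four different groups on it, C7 is a stereocentre as drawn, and both of the molecule's oxygens matter here: O1 holds the methyl group of the ether, O4 holds one hydrogen. Four bonds change, all between these two carbons and these two oxygens. C7-O1 breaks, which takes the methoxy oxygen off the inner carbon. C3-O4 breaks, which takes the hydroxyl oxygen off the end carbon. C3-O1 forms and C7-O4 forms, each oxygen ending up on the carbon that the other one left. What is new in the product: the methoxy group now sits on the methylene carbon C3 at the end of the chain, and the hydroxyl group sits on C7, a secondary alcohol carbon. At the saddle point the reacting atoms C7, O1, C3 and O4 form a ring of four atoms. One level throughout, B3LYP-D3(BJ)/def2-SVP, geometries and harmonic frequencies included; 298.15 K, an ideal gas at 1 atm; in this class one molecule passes through the saddle point; each barrier is taken from the minimum at the reactant end of the path. From electronic to Gibbs free energy a barrier adds three changes: zero-point energy, thermal enthalpy, and entropy times minus the temperature. This step's barrier is 84.1 kcal/mol in electronic energy and 80.1 kcal/mol in free energy: a correction of -4.0 kcal/mol. A lone molecule gives up neither its translation nor much of its rotation on the way up, so the entropy term stays small: -0.4 kcal/mol. Four in five of 127 counted steps of the class show a correction from -4.9 kcal/mol to -2.6 kcal/mol, median -3.5 kcal/mol; this step's correction lies inside that range. To estimate a further step of this class, take 3.5 kcal/mol off its electronic barrier and expect to be within 1.4 kcal/mol, as for at least four in five counted steps. 84.1 kcal/mol less 3.5 kcal/mol leaves 80.6 kcal/mol; computed: 80.1 kcal/mol; the gap, 0.5 kcal/mol, lies inside the margin.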